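`COC(=O)[N:8]=[N+:4]=[N-:6].FC(F)(F)OC[C:1]#[CH:2]>>COC(=O)[n:8]1[n:4][n:6][cH:2][c:1]1COC(F)(F)F`

`COC(=O)[N:8]=[N+:4]=[N-:6].FC(F)(F)C[C:1]#[CH:2]>>COC(=O)[n:8]1[n:4][n:6][cH:2][c:1]1CC(F)(F)F`

As drawn, from left to right, either reaction is a 1,3-dipolar cycloaddition of an azide to an alkyne.

The trifluoromethoxy member and the trifluoromethyl member start from the same azide. It is a methyl ester whose carbonyl carbon carries the azide chain directly: N8 is bonded to that carbon, N4 stands in the middle of the chain, and N6 is the free end. The partner in each member is a terminal alkyne. C2 is the end carbon with its hydrogen, and C1 is the inner carbon, which carries a methylene group.

Two bonds form in both reactions, N8-C1 and N6-C2, and no bond is drawn as breaking. The triple bond C1-C2 ends up as a bond inside the ring, and the azide chain stays intact.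

The one change lies on that methylene group. In the trifluoromethoxy member the methylene carries an oxygen, and the oxygen carries a carbon with three fluorines. In the trifluoromethyl member the methylene carries the carbon with three fluorines directly. The changed group therefore sits on the methylene, next to C1, the atom that gains a bond to N8; the methylene stands between the group and the reacting atoms.

Each product is a five-membered ring of three nitrogens and two carbons, a triazole. The ester stays on N8, the side chain stays on its neighbour C1, and C2 keeps its hydrogen.

A gap is called only where it is larger than 1.0 kcal/mol; every barrier below is computed at B3LYP-D3(BJ)/def2-SVP in the gas phase; one set of geometries, from B3LYP-D3(BJ)/def2-SVP, serves both kinds of energy, and the harmonic frequencies come from there too; either member's barrier starts from the separated molecules; the free energies are for 298.15 K, each molecule taken as an ideal gas at 1 atm; the free energy, unlike the electronic energy, counts that two separate molecules give up free motion to reach one saddle point.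

For the trifluoromethoxy member the barrier in electronic energy is 11.7 kcal/mol, for the trifluoromethyl member it is 12.7 kcal/mol; the gap, 1.0 kcal/mol, is too close to call.

In free energy the barrier is 23.5 kcal/mol for the trifluoromethoxy member and 25.4 kcal/mol for the trifluoromethyl member; the gap is 1.9 kcal/mol, and the lower barrier is the trifluoromethoxy member's.

The trifluoromethoxy member's barrier moves by +11.8 kcal/mol from electronic energy to free energy, the trifluoromethyl member's by +12.7 kcal/mol: the gap (the trifluoromethyl member's barrier less the trifluoromethoxy member's) goes from +1.0 kcal/mol to +1.9 kcal/mol and so moves by 0.9 kcal/mol.

With 420 pairs of 327 reactions of this class counted, the median size of a barrier's move is 12.5 kcal/mol, that of a gap's move 0.5 kcal/mol; 1.0 kcal/mol or less is the move of eight gaps in ten; among the 226 pairs with a called gap in electronic energy the order is the same in free energy for 165, the other way round for 3 and too close to call for 58; this pair is among those counted.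

Turning to a further pair of the class, the gap in free energy is estimated as the gap in electronic energy, plus or minus 1.0 kcal/mol in eight cases of ten; a barrier by itself moves by 12.5 kcal/mol in the median, at least twice as far as a gap (0.5 kcal/mol); none of these numbers says how accurate the harmonic treatment is.

Here the gap moves by 0.9 kcal/mol, which is within the allowance of 1.0 kcal/mol; in electronic energy the two are too close to call; in free energy the trifluoromethoxy member has the lower barrier.

How often such an estimate holds was counted on some computed cases of the class; for further cases it may hold less often.

Outside that comparison, on the same geometries, the more reliable ωB97M-V/def2-TZVP gives electronic barriers of 18.6 kcal/mol for the trifluoromethoxy member and 20.3 kcal/mol for the trifluoromethyl member.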